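`[H]/N=[CH:1]\[N:6](C)[CH:3]=[C:9]=N`

Notes to self on this one, drawing first. N6 carries three carbons: a methyl group, C1 and C3. C1 is the carbon of an imine group and bears one hydrogen. C3 also bears one hydrogen and is doubly bonded to C9, and C9 is doubly bonded to a terminal imine nitrogen, so C3, C9 and that nitrogen make a cumulated chain attached to N6. The step as drawn is `[H]/N=[CH:1]\[N:6](C)[CH:3]=[C:9]=N>>[H]/N=[C:9]1/[CH:3](/[CH:1]=N\[H])[N:6]1C`.

Reading across the arrow: C1-C3 forms, N6-C9 forms, N6-C1 breaks, and C3-C9 drops to a single bond. So the imine group that sat on N6 ends up on C3. N6, C3 and C9 make a three-membered ring in the product, with the methyl group still on N6 and the other imine nitrogen outside the ring on C9. The reacting atoms C1, C3, C9 and N6 form a ring of four atoms at the transition state.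

From the structures alone the forecaster reasoned that the lone pair on N6 would push electron density into the chain and make C3 nucleophilic, a mistaken premise, since N6 donates toward the far carbon C9 and it is the chain's terminal nitrogen that enriches C3. It thought C1 would act as an electrophile within reach of C3. The forecaster expected C3 to swing toward C1 and start C1-C3 with the imine group bridging. Only then should N6-C1 let go, and the freed N6 should be pulled onto C9. So the forecaster concluded that C1-C3 would change before N6-C1. It expected the carbon-carbon bond formation and the later shift of N6 onto C9 to be separated in time across one saddle point, which would make a path in two stages. The forecaster expected a late transition state that would resemble the product more than the reactant. It reasoned that breaking a strong carbon-nitrogen bond and paying for the three-membered ring at once would set the height of the barrier, and it guessed a value on those grounds.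

Now the calculation, with two conventions to keep in mind. Barriers are counted from the minimum at the reactant end of the path; unless something else is named they are given in electronic energy, in the gas phase, at B3LYP-D3(BJ)/def2-SVP. The bond orders are of Wiberg's kind, in the IAO basis.

What to watch along the path is the distance and bond order at each of the three changing bonds, the two new ones and the one that goes. At 25% of the stretch of the path in which the bonds change the electronic energy at B3LYP-D3(BJ)/def2-SVP in the gas phase is 55.3 kcal/mol above the minimum at the reactant end of the path, with C1-C3 at 2.31 Å (bond order 0.06), N6-C9 at 1.74 Å (0.46), N6-C1 at 1.43 Å (0.97).

Next comes the top of the climb. Where does it lie, and what do the three bonds look like there? The transition state lies at 68% of the stretch of the path in which the bonds change. For the same three bonds at the saddle point, at 68% of the stretch of the path in which the bonds change the electronic energy at B3LYP-D3(BJ)/def2-SVP in the gas phase is 74.1 kcal/mol above the minimum at the reactant end of the path, with C1-C3 at 1.83 Å (bond order 0.50), N6-C9 at 1.46 Å (0.87), N6-C1 at 1.53 Å (0.77).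

How high is that saddle point? The calculation gives a barrier of 74.1 kcal/mol in electronic energy above the minimum at the reactant end of the path at B3LYP-D3(BJ)/def2-SVP in the gas phase. Alongside it stands a barrier of 70.1 kcal/mol in electronic energy above the minimum at the reactant end of the path at ωB97M-V/def2-TZVP//B3LYP-D3(BJ)/def2-SVP in the gas phase. On the height, the blind forecast of 42.0 kcal/mol for the barrier in electronic energy above the minimum at the reactant end of the path at B3LYP-D3(BJ)/def2-SVP in the gas phase came out 32.1 kcal/mol too low. The blind forecast that the transition state would be late does not hold: judged by how far the bond changes have come, the transition state is central.

Which of the bonds has come furthest at the saddle point? N6-C9 is further along than C1-C3 at the transition state, and N6-C9 is further along than N6-C1 at the transition state. And do the bonds change together or one after the other? Along the path N6-C9 changes before C1-C3, and along the path N6-C1 lags behind N6-C9. So the forecast that N6-C9 would form last does not hold. As for the sequence of the other two bonds, the blind forecast that C1-C3 would change before N6-C1 along the path has the numbers leaning toward it: they put C1-C3 ahead, though not by enough on every measure for a firm call. The forecast that the path would run in two stages does not hold: the path has a single stage.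

Now the far side of the saddle point, where the question is how the ring at N6, C3 and C9 stands and what remains of the link between N6 and C1. At 98% of the stretch of the path in which the bonds change the electronic energy at B3LYP-D3(BJ)/def2-SVP in the gas phase is 48.1 kcal/mol above the minimum at the reactant end of the path, with C1-C3 at 1.51 Å (bond order 0.97), N6-C9 at 1.34 Å (1.08), N6-C1 at 1.96 Å (0.16). The point at 98% of that stretch is not the path's end: its energy stands 35.6 kcal/mol above the minimum at the product end of the path. The step comes with a 12.5 kcal/mol reaction energy in electronic energy between the minima at the two ends of the path at B3LYP-D3(BJ)/def2-SVP in the gas phase.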